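I start with the two molecules as drawn. The diene is `C[C:4]1=[CH:7]C[CH:2]=[CH:6]1`, a five-membered carbon ring with a methylene group between C7 and C2. C4 carries a methyl group. C7, C6 and C2 each carry a hydrogen. The partner is `O=C[C:5](Cl)=[CH2:1]`. Its C5 carries a chlorine atom and an aldehyde group. Its C1 is a plain methylene end.

Now the product, `C[C:4]1=[CH:6][C@@H:2]2C[C@H:7]1[CH2:1][C@:5]2(Cl)C=O`. I read the bonds off one by one. C7-C1 forms. C2-C5 forms. C7-C4 drops to a single bond. C6-C2 drops to a single bond. C1-C5 drops to a single bond. C4-C6 rises to a double bond. So the methyl-bearing C4 ends up on the new double bond, and C5 becomes a carbon with four different neighbours, chlorine and aldehyde group still on it.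

At the saddle point the reacting atoms form a ring of six atoms, and its shape is endo, with the aldehyde's carbonyl group s-cis to the reacting C1-C5 double bond. The geometries, those of the saddle point and of the minima on both sides, were optimised at B3LYP-D3(BJ)/def2-SVP in the gas phase. Every other level I look at is a single point on those geometries.

What do I want to know? How high is the barrier at the level of the geometries? What do the other levels give for it? What do they give for the reaction energy? By how much does each differ from the first?

I fix the convention before any energy: energies are given in electronic energy at B3LYP-D3(BJ)/def2-SVP in the gas phase, unless something else is named, and a barrier is counted from the separated molecules.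

Now the barriers. On the geometries optimised at B3LYP-D3(BJ)/def2-SVP, the saddle point's and those of the minima on both sides, the barrier in electronic energy above the separated molecules in the gas phase comes to 1.6 kcal/mol at B3LYP-D3(BJ)/def2-SVP, 11.8 kcal/mol at B3LYP/6-31G(d), 12.1 kcal/mol at B3LYP/def2-SVP, 5.7 kcal/mol at B3LYP-D3(BJ)/def2-TZVP, 7.9 kcal/mol at M06-2X/def2-TZVP and 3.0 kcal/mol at PBE0-D3(BJ)/def2-TZVP.

Now the reaction energies, a paragraph to themselves. At the level of the geometries I find a reaction energy of -30.6 kcal/mol in electronic energy between the separate, relaxed molecules of the two sides at B3LYP-D3(BJ)/def2-SVP in the gas phase. The next level has a reaction energy of -21.4 kcal/mol in electronic energy between the separate, relaxed molecules of the two sides at B3LYP/6-31G(d)//B3LYP-D3(BJ)/def2-SVP in the gas phase. Then comes a reaction energy of -20.9 kcal/mol in electronic energy between the separate, relaxed molecules of the two sides at B3LYP/def2-SVP//B3LYP-D3(BJ)/def2-SVP in the gas phase. With the other basis set there is a reaction energy of -23.6 kcal/mol in electronic energy between the separate, relaxed molecules of the two sides at B3LYP-D3(BJ)/def2-TZVP//B3LYP-D3(BJ)/def2-SVP in the gas phase. Two levels remain, with a reaction energy of -29.8 kcal/mol in electronic energy between the separate, relaxed molecules of the two sides at M06-2X/def2-TZVP//B3LYP-D3(BJ)/def2-SVP in the gas phase and a reaction energy of -34.7 kcal/mol in electronic energy between the separate, relaxed molecules of the two sides at PBE0-D3(BJ)/def2-TZVP//B3LYP-D3(BJ)/def2-SVP in the gas phase.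

Finally the shifts of the barrier, in the same order of levels. Going from B3LYP-D3(BJ)/def2-SVP to B3LYP/6-31G(d)//B3LYP-D3(BJ)/def2-SVP, in electronic energy in the gas phase, raises the barrier, counted from the separated molecules, by 10.2 kcal/mol. Going from B3LYP-D3(BJ)/def2-SVP to B3LYP/def2-SVP//B3LYP-D3(BJ)/def2-SVP, in electronic energy in the gas phase, raises the barrier, counted from the separated molecules, by 10.4 kcal/mol. Going from B3LYP-D3(BJ)/def2-SVP to B3LYP-D3(BJ)/def2-TZVP//B3LYP-D3(BJ)/def2-SVP, in electronic energy in the gas phase, raises the barrier, counted from the separated molecules, by 4.1 kcal/mol. Going from B3LYP-D3(BJ)/def2-SVP to M06-2X/def2-TZVP//B3LYP-D3(BJ)/def2-SVP, in electronic energy in the gas phase, raises the barrier, counted from the separated molecules, by 6.3 kcal/mol. Going from B3LYP-D3(BJ)/def2-SVP to PBE0-D3(BJ)/def2-TZVP//B3LYP-D3(BJ)/def2-SVP, in electronic energy in the gas phase, raises the barrier, counted from the separated molecules, by 1.4 kcal/mol.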